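In the step `C[C:8](C)(C)[N+:7](C)(N)[O-:1]>>C[C:8](C)(C)[O:1][N:7](C)N`, the positively charged nitrogen N7 carries four groups: a tert-butyl group attached through its quaternary carbon C8, a methyl group, an amino group and the negatively charged oxygen O1. The steps classed with this one are steps that start from one molecule, taken from a public data set and computed anew; they share one pattern of bonds with it: a carbon-oxygen bond forms and a carbon-nitrogen bond breaks. In the steps of one class the same bonds change and the same ones share an atom; the members have at most 10 non-hydrogen atoms.

The reactant is an amine oxide whose nitrogen also has a direct link to a second nitrogen, the unlabelled amino nitrogen with its two hydrogens. Its formal charges, plus on N7 and minus on O1, cancel, and the molecule as a whole is neutral. O1 has one bonded neighbour, N7. C8 has four carbon and nitrogen neighbours, namely three methyl carbons and N7, and it bears no hydrogen of its own. The reacting atoms make up a short chain, C8, N7, O1, with N7 in the middle, so the carbon that changes partner and the oxygen that receives it are both attached to one nitrogen. The tert-butyl group passes from nitrogen to the adjacent oxygen: C8-N7 breaks and C8-O1 forms in the same step. New in the product is the C8-O1 bond, which gives O1 a second neighbour and makes it the oxygen of an alkoxy group on N7. N7 is now three-coordinate, and both N7 and O1 are neutral as drawn.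

Barriers from the minimum at the reactant end of the path, in electronic energy, in the gas phase, on geometries optimised at B3LYP-D3(BJ)/def2-SVP. Between M06-2X/def2-TZVP and ωB97M-V/def2-TZVP this step's barrier moves by -3.6 kcal/mol: from 62.0 kcal/mol to 58.4 kcal/mol. That move has a median of -2.1 kcal/mol in its class (145 steps computed alike) and runs from -3.2 kcal/mol to +0.1 kcal/mol in eight of ten: this step lies under the lower end of that span. The class's median move, -2.1 kcal/mol, is smaller than the allowance, so it is the allowance that counts; what carries over to a next step computed alike is the barrier at M06-2X/def2-TZVP plus the class's median, with an allowance of 2.2 kcal/mol, as an estimate of the barrier at ωB97M-V/def2-TZVP: it held in eight of ten or more of these steps. Left as it stands, this step's 62.0 kcal/mol at M06-2X/def2-TZVP lies 3.6 kcal/mol from its barrier at ωB97M-V/def2-TZVP; with the median added the sum reads 59.9 kcal/mol and misses by 1.5 kcal/mol: within the allowance; that allowance is the span's longer side from the median: a step can lie beyond the end nearer the median and within the allowance. This step belongs to the 145 steps counted.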